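`c1coc([CH2:6][OH:1])n1.COC[N:3]=[CH2:4]`

How high is the barrier of this step, and which numbers can stand as that barrier?

C6 bears O1 with its hydrogen H1, the hydrogen H6 and one further hydrogen, and it is joined to the oxazole ring carbon that lies between the ring oxygen and the ring nitrogen. N3 carries a methoxymethyl group and is double-bonded to C4, a methylene end. The step as drawn is `c1coc([CH2:6][OH:1])n1.COC[N:3]=[CH2:4]>>c1coc([CH:6]=[O:1])n1.COC[NH:3][CH3:4]`. As drawn, from left to right, this step is an uncatalysed transfer of two hydrogens from an alcohol to an imine. Two bonds form, H6-C4 and H1-N3, and two break, H6-C6 and O1-H1. C6-O1 rises to a double bond, and C4-N3 drops to a single bond.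

The forecaster assumed that all four bond changes would occur in one event with no catalyst to assist. It expected H6 to leave a carbon that would be only partly rehybridised. It also expected the separation of charge to be poorly stabilised. The forecaster judged that the oxazole ring and the methoxymethyl group would help only a little. It concluded that the transfer would be demanding. The forecaster reasoned that an alcohol and an imine traded for an aldehyde and an amine should lie near balance. It expected conjugation of the aldehyde with the oxazole ring to tip the balance toward the products. It concluded that the step should run downhill.

For the numbers, energies are given in electronic energy at ωB97M-V/def2-TZVP//B3LYP-D3(BJ)/def2-SVP in the gas phase and a barrier is counted from the separated molecules, unless something else is named. The calculation places the saddle point at a barrier of 30.0 kcal/mol in electronic energy above the separated molecules at ωB97M-V/def2-TZVP//B3LYP-D3(BJ)/def2-SVP in the gas phase. The blind forecast of 36.0 kcal/mol for the barrier in electronic energy above the separated molecules at ωB97M-V/def2-TZVP//B3LYP-D3(BJ)/def2-SVP in the gas phase turned out 6.0 kcal/mol too high.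

Zero-point energy is the vibrational energy that a molecule keeps even at absolute zero. With that term included, the saddle point lies at a barrier of 28.5 kcal/mol in electronic energy with zero-point energy above the separated molecules at ωB97M-V/def2-TZVP//B3LYP-D3(BJ)/def2-SVP in the gas phase. Next stands a barrier of 27.6 kcal/mol in enthalpy above the separated molecules at ωB97M-V/def2-TZVP//B3LYP-D3(BJ)/def2-SVP in the gas phase. Going from electronic energy to free energy (harmonic, 1 atm) at B3LYP-D3(BJ)/def2-SVP in the gas phase raises the barrier, counted from the separated molecules, by 11.6 kcal/mol. That move ends at a barrier of 41.6 kcal/mol in free energy (harmonic, 1 atm) above the separated molecules at ωB97M-V/def2-TZVP//B3LYP-D3(BJ)/def2-SVP in the gas phase. The treatment of low modes turns this into a barrier of 42.1 kcal/mol in free energy (low modes after Grimme, 1 atm) above the separated molecules at ωB97M-V/def2-TZVP//B3LYP-D3(BJ)/def2-SVP in the gas phase. A change of standard state gives a barrier of 39.7 kcal/mol in free energy (harmonic, 1 M) above the separated molecules at ωB97M-V/def2-TZVP//B3LYP-D3(BJ)/def2-SVP in the gas phase. With both settings the calculation arrives at a barrier of 40.2 kcal/mol in free energy (low modes after Grimme, 1 M) above the separated molecules at ωB97M-V/def2-TZVP//B3LYP-D3(BJ)/def2-SVP in the gas phase.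

Now to where the step leads. As for the energy of the step as a whole, the blind forecast of -6.0 kcal/mol for the reaction energy in electronic energy between the separate, relaxed molecules of the two sides at ωB97M-V/def2-TZVP//B3LYP-D3(BJ)/def2-SVP in the gas phase turned out 1.1 kcal/mol too high, which counts as a hit. The step has a -7.1 kcal/mol reaction energy in electronic energy between the separate, relaxed molecules of the two sides at ωB97M-V/def2-TZVP//B3LYP-D3(BJ)/def2-SVP in the gas phase. It also has a -3.4 kcal/mol reaction energy in electronic energy between the minima at the two ends of the path at ωB97M-V/def2-TZVP//B3LYP-D3(BJ)/def2-SVP in the gas phase. It further has a -5.7 kcal/mol reaction energy in electronic energy between the minima at the two ends of the path at B3LYP-D3(BJ)/def2-SVP in the gas phase.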